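`CO[c:4]1[cH:2][cH:1]o[cH:8]1.C[C:5]([N+](=O)[O-])=[CH2:3]`

Bonds that have to be made: C1-C5 forms and C8-C3 forms. Nothing on the list breaks outright. Inside the furan partner, C1-C2 drops to a single bond, C4-C8 drops to a single bond, and C2-C4 rises to a double bond. In the nitroalkene partner, C5-C3 drops to a single bond.

The molecules: `CO[c:4]1[cH:2][cH:1]o[cH:8]1` is a furan with a methoxy group on C4; C1 and C8 are the two ring carbons next to the ring oxygen. `C[C:5]([N+](=O)[O-])=[CH2:3]` has a methylene end, C3, and a carbon C5 that bears both the methyl and the nitro group. The product `CO[C:4]1=[CH:2][C@@H:1]2O[C@H:8]1[CH2:3][C@:5]2(C)[N+](=O)[O-]` keeps the ring oxygen as a bridge between C1 and C8, and the methoxy group now stands on the C2-C4 double bond. C5 ends up joined to four carbon or nitrogen neighbours. At the saddle point the reacting atoms form a ring of six atoms, and the approach is endo.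

The saddle point and the minima on both sides were optimised at B3LYP-D3(BJ)/def2-SVP in the gas phase. Every other level is a single point on those geometries. Convention for my later self: barriers are counted from the separated molecules; unless something else is named they are given in electronic energy, in the gas phase, at B3LYP-D3(BJ)/def2-SVP.

Questions to hold open. How high is the barrier at the geometry's own level? What does each of the other levels do to that number? And what does a quoted barrier for this step mean if its level is left unnamed?

The shifts come ahead of the absolute values, and I take the levels by name. To begin with, in electronic energy in the gas phase, the change from B3LYP-D3(BJ)/def2-SVP to PBE0-D3(BJ)/def2-SVP//B3LYP-D3(BJ)/def2-SVP lowers the barrier, counted from the separated molecules, by 2.2 kcal/mol. Going on, in electronic energy in the gas phase, the change from B3LYP-D3(BJ)/def2-SVP to M06-2X/6-31G(d)//B3LYP-D3(BJ)/def2-SVP raises the barrier, counted from the separated molecules, by 2.0 kcal/mol. As the third entry, in electronic energy in the gas phase, the change from B3LYP-D3(BJ)/def2-SVP to M06-2X/6-311+G(d,p)//B3LYP-D3(BJ)/def2-SVP raises the barrier, counted from the separated molecules, by 2.9 kcal/mol. For the remaining level, in electronic energy in the gas phase, the change from B3LYP-D3(BJ)/def2-SVP to ωB97M-V/def2-TZVP//B3LYP-D3(BJ)/def2-SVP raises the barrier, counted from the separated molecules, by 6.8 kcal/mol.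

Now the barriers themselves. The starting value is a barrier of 3.5 kcal/mol in electronic energy above the separated molecules at B3LYP-D3(BJ)/def2-SVP in the gas phase. The single point that opened the shifts gives a barrier of 1.3 kcal/mol in electronic energy above the separated molecules at PBE0-D3(BJ)/def2-SVP//B3LYP-D3(BJ)/def2-SVP in the gas phase. Next in the notes stands a barrier of 5.4 kcal/mol in electronic energy above the separated molecules at M06-2X/6-31G(d)//B3LYP-D3(BJ)/def2-SVP in the gas phase. Then comes a barrier of 6.4 kcal/mol in electronic energy above the separated molecules at M06-2X/6-311+G(d,p)//B3LYP-D3(BJ)/def2-SVP in the gas phase. The remaining entry is a barrier of 10.2 kcal/mol in electronic energy above the separated molecules at ωB97M-V/def2-TZVP//B3LYP-D3(BJ)/def2-SVP in the gas phase.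

Reaction energies, same order of levels. The calculation finds a -18.5 kcal/mol reaction energy in electronic energy between the separate, relaxed molecules of the two sides at B3LYP-D3(BJ)/def2-SVP in the gas phase. The second entry is a -27.7 kcal/mol reaction energy in electronic energy between the separate, relaxed molecules of the two sides at PBE0-D3(BJ)/def2-SVP//B3LYP-D3(BJ)/def2-SVP in the gas phase. The next two entries are a -24.8 kcal/mol reaction energy in electronic energy between the separate, relaxed molecules of the two sides at M06-2X/6-31G(d)//B3LYP-D3(BJ)/def2-SVP in the gas phase and a -23.0 kcal/mol reaction energy in electronic energy between the separate, relaxed molecules of the two sides at M06-2X/6-311+G(d,p)//B3LYP-D3(BJ)/def2-SVP in the gas phase. To close the set there is a -23.3 kcal/mol reaction energy in electronic energy between the separate, relaxed molecules of the two sides at ωB97M-V/def2-TZVP//B3LYP-D3(BJ)/def2-SVP in the gas phase.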